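Two bonds to make and one to break in `C1CO[B:4]([CH2:5][C:2]#[CH:6])O1.[CH2:8]=[O:1]>>C1CO[B:4]([O:1][CH2:8][CH:6]=[C:2]=[CH2:5])O1`: C6-C8 and B4-O1 form, C5-B4 breaks. As drawn, from left to right, this step is a propargylboration of an aldehyde, in which the far end of the triple bond takes the carbonyl carbon over a ring of six.

Note to self, the left side first, two molecules. `[CH:6]#[C:2][CH2:5][B:4]1OCCO1` is a boronic ester: B4 sits in a ring of five atoms, with two oxygens and two methylene carbons, and the ring oxygens are two of its three neighbours. Its remaining group is a propargyl chain, with methylene C5 on boron, then C2, then the end carbon C6, which carries one hydrogen and is triple-bonded to C2. `[CH2:8]=[O:1]` is formaldehyde: C8 has two hydrogens and a double bond to O1.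

The right side is one molecule, `[CH2:5]=[C:2]=[CH:6][CH2:8][O:1][B:4]1OCCO1`, a borate ester with an allene at the end of its chain. B4 now has three oxygen neighbours, O1 and the two ring oxygens. O1-C8 drops to a single bond, and C8 is a methylene between O1 and C6. C6-C2, triple on the left, is a double bond here, and C2-C5 rises to a double bond. C2 is the middle carbon of the allene, and C5 is its methylene end, with two hydrogens.

The geometries come from B3LYP-D3(BJ)/def2-SVP and stay the same at both levels; the energies are electronic, in the gas phase; a reaction energy is the difference between the separate, relaxed molecules of the two sides. This step's reaction energy is -51.0 kcal/mol at B3LYP-D3(BJ)/def2-SVP and -46.8 kcal/mol at ωB97M-V/def2-TZVP; the shift is +4.2 kcal/mol. Within the class, over 34 counted steps, shifts run from +2.9 kcal/mol to +4.7 kcal/mol in eight cases of ten, with a median of +3.8 kcal/mol; this step, one of those counted, lies inside that span. Given a further step of the class, the class's rule gives its reaction energy at ωB97M-V/def2-TZVP as the one at B3LYP-D3(BJ)/def2-SVP plus 3.8 kcal/mol, allowing 0.9 kcal/mol (how far the span above reaches from its median); that margin is on the change of level alone. On this step: -51.0 kcal/mol plus 3.8 kcal/mol gives -47.2 kcal/mol, where ωB97M-V/def2-TZVP gives -46.8 kcal/mol, 0.4 kcal/mol away, inside the margin.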